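Reading the reactant `C[Si](C)(C)O[C@H:8]1[CH2:3][CH2:2][C:6]1=O` group by group. The trimethylsilyloxy group sits on C8, attached through its oxygen, and C8 also bears one hydrogen. C8 is the one stereocentre of the molecule. Next to C8 on one side stands C6, the carbonyl carbon, which carries the ketone oxygen and has no hydrogen. Next to C8 on the other side stands C3, a methylene carbon. C2 is the second methylene, bonded to C3 and to C6. The ring as drawn is made of four carbon atoms. Silicon carries three methyl groups, and the whole silyl ether unit hangs off the ring at the carbon directly beside the carbonyl.

Now the reaction, `C[Si](C)(C)O[C@H:8]1[CH2:3][CH2:2][C:6]1=O>>C[Si](C)(C)O[CH:8]=[CH2:3].O=[C:6]=[CH2:2]`. The ring comes apart across two opposite sides. C2-C3 breaks and C8-C6 breaks. C2-C6 rises to a double bond and C3-C8 rises to a double bond. Two separate molecules leave, and neither has a ring.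

Where everything ends up: the vinyl ether `[CH2:3]=[CH:8]O[Si](C)(C)C` holds C8 and C3. C8 keeps its hydrogen and the trimethylsilyloxy group, and C3 is now a terminal methylene. C8 carries a double bond in this product and is no stereocentre there. The ketene `[CH2:2]=[C:6]=O` holds C6 and C2. C6 keeps the carbonyl oxygen, and C2 is the methylene end. Each hydrogen stays on the carbon it started on, and the three methyl groups stay on silicon. The silyl ether unit ends up entirely in the vinyl ether, and the ketene carries no substituent at all.

For this reaction's class there is a card, counted over 32 reactions that we computed ourselves; as drawn, each is a [2+2] cycloreversion of a cyclobutanone to a ketene and an alkene, and each has a path that joins its two ends; all of them start from a 2-substituted cyclobutanone or a 3-substituted cyclobutanone. A barrier counts from the minimum at the reactant end of the path; all energies are electronic, at ωB97M-V/def2-TZVP//B3LYP-D3(BJ)/def2-SVP in the gas phase. Eight of ten barriers of the card lie between 49.3 kcal/mol and 58.6 kcal/mol; the median is 55.2 kcal/mol. How far such an estimate carries, the members show: left out in turn and given the median of the others, they are missed by 3.6 kcal/mol on the mean; for 41% of them the estimate lies within two kcal/mol. For this reaction the estimate, the median of the other members, is 55.1 kcal/mol. The calculation gives a barrier of 57.2 kcal/mol. That lies inside the span of the card's middle eight tenths. The estimate is 2.1 kcal/mol too low; this miss is smaller than the card's mean error, 3.6 kcal/mol. At the saddle point, C2-C3 measures 2.46 Å to 2.65 Å in eight of ten of the card's reactions, 2.58 Å by the card's estimate and 2.43 Å in the calculation; C8-C6 measures 1.68 Å to 1.81 Å in eight of ten of the card's reactions, 1.73 Å by the card's estimate and 1.73 Å in the calculation. The saddle point is central, judged by how far the bond changes have come.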